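`FC(F)[C:9]1=[CH:3][C:5](=[O:2])[C:1](=[O:6])[O:10]1>>FC(F)[C:9]([CH:3]=[C:5]=[O:2])=[O:10].[C-:1]#[O+:6]`

`c1cc([C:9]2=[CH:3][C:5](=[O:2])[C:1](=[O:6])[O:10]2)co1>>c1cc([C:9]([CH:3]=[C:5]=[O:2])=[O:10])co1.[C-:1]#[O+:6]`

One class holds both reactions shown: taken from left to right as drawn, either one is a loss of carbon monoxide from a furan-2,3-dione to an alpha-oxoketene.

The difluoromethyl member and the 3-furyl member differ in one group, the one on C9: a difluoromethyl group in the former, a 3-furyl group in the latter. On the left-hand side of each reaction stands one molecule, a five-membered ring with one ring oxygen, one carbon-carbon double bond and two adjacent carbonyl groups. On the right-hand side stand two molecules, an open-chain alpha-oxoketene and carbon monoxide. In both members O10-C1 and C1-C5 are gone, and C1 and O6 make up the carbon monoxide. No pair of atoms unbonded on the left-hand side is bonded on the right-hand side. The right-hand side instead has multiple bonds between atoms joined on both sides: O10-C9 is double there, C5-C3 is double, and C1-O6 is triple. C3-C9, double on the left-hand side, is single on the right-hand side. The changed group sits on C9, an atom whose bonds change, on both sides of the reaction. C9 is bonded to O10, the atom that loses its bond to C1.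

The four reaction energies are computed at B3LYP-D3(BJ)/def2-SVP for the gas phase; both reaction energies are defined alike: the difference between the separate, relaxed molecules of the two sides, with the left-hand side subtracted; two reaction energies within 1.0 kcal/mol of each other are too close to call; otherwise the more negative one is named as the lower; reactants and products keep the structures optimised at B3LYP-D3(BJ)/def2-SVP, where their harmonic frequencies are computed as well; free energy is meant at 298.15 K, with each molecule as an ideal gas at 1 atm; one molecule ends as two in both reactions: translation and rotation are gained at the cost of vibration, a gain of entropy that the free energy counts and the electronic energy does not. In electronic energy, 16.5 kcal/mol is computed as the reaction energy of the difluoromethyl member, 22.8 kcal/mol as that of the 3-furyl member; the difluoromethyl member's reaction energy is the lower of the two, by 6.3 kcal/mol. The difluoromethyl member has a reaction energy of 0.8 kcal/mol in free energy, the 3-furyl member one of 6.8 kcal/mol; the difluoromethyl member's reaction energy is the lower of the two, by 6.0 kcal/mol. The difference, the 3-furyl member's reaction energy less the difluoromethyl member's, is itself a reaction energy: that of a formal exchange, the 3-furyl member's reaction run forwards and the difluoromethyl member's run backwards. The shifts from electronic energy to free energy are -15.7 kcal/mol (the difluoromethyl member) and -16.0 kcal/mol (the 3-furyl member); the difference between the two changes by 0.3 kcal/mol, from +6.3 kcal/mol to +6.0 kcal/mol. For 341 pairs from 235 reactions of the class, the median sizes are 15.7 kcal/mol for the shift of a reaction energy and 0.3 kcal/mol for the change of a difference; in eight pairs out of ten the change stays at 0.6 kcal/mol or less; a lower member can be named in electronic energy in 196 pairs: in free energy the same member is lower in 188, the other in none, and the call is too close in 8; this pair was itself counted. For a pair of the class that was not counted, the difference in electronic energy is kept as the estimate in free energy, with 0.6 kcal/mol either way covering eight cases out of ten; in 188 of the 196 ranked pairs the lower member stays the same; for a single reaction energy the median shift is 15.7 kcal/mol, two times the difference's 0.3 kcal/mol or more; the 0.6 kcal/mol reflects how the differences scatter, not how accurate the harmonic treatment is. This pair's own difference changes by 0.3 kcal/mol between the two settings, within the rule's 0.6 kcal/mol; the ranking is the same both times: the difluoromethyl member lies lower in electronic energy and in free energy.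

How often such an estimate holds was counted on some computed cases of the class; for further cases it may hold less often.

The electronic reaction energies are better taken from ωB97M-V/def2-TZVP, which on the same geometries gives +9.9 kcal/mol for the difluoromethyl member and +14.6 kcal/mol for the 3-furyl member. In free energy that makes -5.8 kcal/mol for the difluoromethyl member, which is downhill, not uphill.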